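Which bonds have to be made and broken in `C[C:7](C)=[S+:6][O-:2].CC[C:8](C(=O)OC)=[CH2:4]>>CC[C@@:8]1(C(=O)OC)[C:7](C)(C)[S:6][O:2][CH2:4]1`? The step drawn here, read from left to right, is a 1,3-dipolar cycloaddition of a sulfine (a thiocarbonyl oxide) to an alkene. You make two bonds, C7-C8 and O2-C4. You also lose two double bonds: C7-S6 drops to a single bond, and C8-C4 drops to a single bond. What does each molecule bring to the step? On one side you have the sulfine `C[C:7](C)=[S+:6][O-:2]`. Its C7 carries two methyl groups and a double bond to S6, and S6, with a formal positive charge, is joined to O2, which carries a formal negative charge. On the other side you have the alkene `[CH2:4]=[C:8](CC)C(=O)OC`. Its C8 carries an ethyl group and a methoxycarbonyl group, and C4 is a methylene end. What is new in the product `CC[C@:8]1(C(=O)OC)[CH2:4][O:2][S:6][C:7]1(C)C`? You get a five-membered ring, and the formal charges on S6 and O2 are gone. C8 now bears four carbon neighbours and is drawn as a stereocentre. And the saddle point? There the reacting atoms form a ring of five atoms, and the transition state is exo, with the ester carbonyl group s-trans to the reacting C8-C4 double bond. The two barriers are taken from the separated molecules; one level serves throughout, B3LYP-D3(BJ)/def2-SVP, for geometries and harmonic frequencies too; free energies are for ideal gases at 1 atm each, 298.15 K; in this class two molecules meet at the saddle point. To the electronic barrier are added the changes in zero-point energy and thermal enthalpy and the entropy term, which is minus the temperature times the change in entropy. +15.8 kcal/mol: that is the correction of this step, whose barrier is 8.3 kcal/mol in electronic energy and 24.1 kcal/mol in free energy. Two molecules become one unit at the saddle point, so free motion turns into vibration: the entropy term alone comes to +15.0 kcal/mol. 491 steps of the class are counted: their median correction is +14.9 kcal/mol, and four of five run from +14.0 kcal/mol to +15.8 kcal/mol; this step's correction lies at the upper end of that range. For a further step of the class: its electronic barrier plus 14.9 kcal/mol, margin 0.9 kcal/mol: enough in at least four of five counted steps. This step's own sum, 23.2 kcal/mol, misses the computed 24.1 kcal/mol by 0.9 kcal/mol: inside the margin. Oxidised sulfur needs a larger basis than def2-SVP. B3LYP-D3(BJ)/def2-SVP puts this step's electronic barrier too low: on the same geometries ωB97M-V/def2-TZVP gives 20.3 kcal/mol.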